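`O=C(C(F)(F)F)[C:10](=[CH2:7])/[CH:5]=[CH:4]\[CH:3]=[CH:6]/[CH3:9]`

Note to self, reading the drawing: C10 carries the trifluoroacetyl group and is the direct neighbour of C7, a bare methylene end. At the other end of the chain, C9 is a methyl carbon on C6, and C6 bears one hydrogen besides. The full reaction as drawn: `O=C(C(F)(F)F)[C:10](=[CH2:7])/[CH:5]=[CH:4]\[CH:3]=[CH:6]/[CH3:9]>>O=C(C(F)(F)F)/[C:10]([CH3:7])=[CH:5]/[CH:4]=[CH:3]\[CH:6]=[CH2:9]`.

The reactant is an open carbon chain running C7, C10, C5, C4, C3, C6, C9, with double bonds at C10-C7, C4-C5 and C6-C3. The carbonyl carbon of the trifluoroacetyl group is the one branch, on C10. H9 starts on C9, at one end of the chain, and C7 is the carbon at the opposite end. In this one step H9-C9 breaks and H9-C7 forms, carrying the hydrogen from end to end. Along the chain, C10-C7 drops to a single bond, C5-C10 rises to a double bond, C4-C5 drops to a single bond, C3-C4 rises to a double bond, C6-C3 drops to a single bond and C9-C6 rises to a double bond. The product is new at its two ends: C7 is now a methyl carbon, and C9 is now a bare methylene end.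

The numbers of 38 reactions of our own computing, each, as drawn, a [1,7]-sigmatropic hydrogen shift, stand together on a card (a summary in numbers, counted over reactions of one class) of this reaction's class; these reactions all start from a hepta-1,3,5-triene; of each the card counts the path that forms the new double bonds in the (E) and (Z) forms. Among the card's reactions the group on the carbon next to the far end carbon of Z,Z-hepta-1,3,5-triene changes; that is all in which they differ as drawn. Measured from the minimum at the reactant end of the path, every barrier here is an electronic energy at ωB97M-V/def2-TZVP//B3LYP-D3(BJ)/def2-SVP in the gas phase. The card's barriers have a median of 23.5 kcal/mol; eight of ten lie between 22.1 kcal/mol and 24.2 kcal/mol. With each member left out in turn, the median of the others misses its barrier by 0.9 kcal/mol on the mean and comes within two kcal/mol for 97% of them. The card's estimate for this reaction, made without it, comes to 23.6 kcal/mol. Computed for this reaction itself, the barrier is 22.4 kcal/mol. Among the card's barriers this one lies inside the span that holds eight of ten. Estimate and calculation lie 1.2 kcal/mol apart, the estimate too high; on the mean the card errs by 0.9 kcal/mol, so this miss is the larger. At the saddle point, H9-C7 measures 1.36 Å to 1.39 Å in eight of ten of the card's reactions, 1.37 Å by the card's estimate and 1.36 Å in the calculation; H9-C9 measures 1.35 Å to 1.37 Å in eight of ten of the card's reactions, 1.36 Å by the card's estimate and 1.35 Å in the calculation.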